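In `CC(=O)N(C)[C:3](/[CH:6]=[CH:1]\[CH:9]=[CH2:5])=[C:8]=O>>CC(=O)N(C)[C:3]1=[CH:6][CH:1]=[CH:9][CH2:5][C:8]1=O`, the one new bond to be made is C8-C5, joining the carbon that carries the oxygen to the terminal carbon of the chain. Nothing breaks outright. C8-C3, C6-C1 and C9-C5 each drop to a single bond, while C3-C6 and C1-C9 each rise to a double bond. Read as a synthetic chemist reads a scheme, that is one closing bond and a reshuffle of the double bonds along the chain. The ring in the product holds six carbons: C3, C6, C1, C9, C5 and C8. The nitrogen with its acetyl and methyl groups sits on C3 on both sides of the arrow.

The step drawn here, read from left to right, is a six-electron ring closure of a dienylketene to a cyclohexa-2,4-dienone.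

The saddle point and the minima on both sides were optimised at B3LYP-D3(BJ)/def2-SVP in the gas phase, and each other level here is a single point on those structures. What I want to know as a plain user of such numbers is this: how high is the pass between the open chain and the ring, and how far apart do the figures from different levels lie for this one step?

Unless something else is named, an energy here is an electronic energy at B3LYP-D3(BJ)/def2-SVP in the gas phase, and a barrier is counted from the reactant at its lowest located minimum. At the level of the geometry, the ring closure costs a barrier of 8.2 kcal/mol in electronic energy above the reactant at its lowest located minimum at B3LYP-D3(BJ)/def2-SVP in the gas phase.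

The level closest in name comes next, on the same basis set. There the step costs a barrier of 9.0 kcal/mol in electronic energy above the reactant at its lowest located minimum at B3LYP/def2-SVP//B3LYP-D3(BJ)/def2-SVP in the gas phase. Then comes a different functional on a different basis set. This one gives the ring closure a barrier of 11.2 kcal/mol in electronic energy above the reactant at its lowest located minimum at ωB97X-D/def2-TZVP//B3LYP-D3(BJ)/def2-SVP in the gas phase.

Now the energy of the whole change, open chain to ring. The level of the geometry gives a reaction energy of -29.6 kcal/mol in electronic energy between the separate, relaxed molecules of the two sides at B3LYP-D3(BJ)/def2-SVP in the gas phase. The second level gives a reaction energy of -29.1 kcal/mol in electronic energy between the separate, relaxed molecules of the two sides at B3LYP/def2-SVP//B3LYP-D3(BJ)/def2-SVP in the gas phase. The third level gives a reaction energy of -29.3 kcal/mol in electronic energy between the separate, relaxed molecules of the two sides at ωB97X-D/def2-TZVP//B3LYP-D3(BJ)/def2-SVP in the gas phase.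

Back to the barrier, with each level set beside the level of the geometry, in the same order. Going from B3LYP-D3(BJ)/def2-SVP to B3LYP/def2-SVP//B3LYP-D3(BJ)/def2-SVP, in electronic energy in the gas phase, moves the barrier, counted from the reactant at its lowest located minimum, by 0.8 kcal/mol, which counts as about the same. Going from B3LYP-D3(BJ)/def2-SVP to ωB97X-D/def2-TZVP//B3LYP-D3(BJ)/def2-SVP, in electronic energy in the gas phase, raises the barrier, counted from the reactant at its lowest located minimum, by 3.0 kcal/mol.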